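At the saddle point of `c1csc([C:3]#[N+:4][O-:7])c1.C[C:1](C)=[CH:8]Br>>C[C:1]1(C)[O:7][N:4]=[C:3](c2cccs2)[C@H:8]1Br`, the reacting atoms form a ring of five atoms: C3, N4, O7, C1 and C8. The step drawn here, read from left to right, is a 1,3-dipolar cycloaddition of a nitrile oxide to an alkene.

Look at the partners the way you would when planning the reaction. In `[O-:7][N+:4]#[C:3]c1cccs1`, C3 carries the thiophene ring and is bonded to N4, and N4 carries O7. N4 bears the positive charge and O7 the negative one. In `C[C:1](C)=[CH:8]Br`, C1 carries two methyl groups, and C8 carries the bromine and one hydrogen. Two bonds form, C3-C8 and O7-C1. C8-C1 drops to a single bond, and C3-N4 is drawn triple on the left and double on the right. The product has a five-membered ring of C1, O7, N4, C3 and C8, with the thiophene ring on C3, the bromine on C8 and both methyl groups on C1.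

The calculation located the saddle point and the minima on both sides at B3LYP-D3(BJ)/def2-SVP in the gas phase. The other levels are single points on those structures. A barrier I read in a paper is always a barrier at some level, so I have three questions. How high is the barrier to these two new bonds? How far does that number shift from level to level, and in which direction? How much energy does the step release?

Energies are given in electronic energy at B3LYP-D3(BJ)/def2-SVP in the gas phase and a barrier is counted from the separated molecules, unless something else is named.

One swap keeps the method and changes the basis set. Here, in electronic energy in the gas phase, the change from B3LYP-D3(BJ)/def2-SVP to B3LYP-D3(BJ)/6-31G(d)//B3LYP-D3(BJ)/def2-SVP lowers the barrier, counted from the separated molecules, by 1.6 kcal/mol. The other swap changes the method and keeps the basis set. Here, in electronic energy in the gas phase, the change from B3LYP-D3(BJ)/def2-SVP to ωB97X-D/def2-SVP//B3LYP-D3(BJ)/def2-SVP raises the barrier, counted from the separated molecules, by 4.5 kcal/mol.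

Now for the barriers themselves. Keeping the structures of the saddle point and of the minima on both sides as B3LYP-D3(BJ)/def2-SVP gave them, the barrier in electronic energy above the separated molecules in the gas phase is 9.5 kcal/mol at B3LYP-D3(BJ)/def2-SVP, 7.9 kcal/mol at B3LYP-D3(BJ)/6-31G(d) and 14.0 kcal/mol at ωB97X-D/def2-SVP.

That leaves the whole step, from the two starting molecules to the ring product. The starting figure is a reaction energy of -45.1 kcal/mol at B3LYP-D3(BJ)/def2-SVP in the gas phase, in electronic energy, between the separate, relaxed molecules of the two sides. Next comes a reaction energy of -49.0 kcal/mol at B3LYP-D3(BJ)/6-31G(d)//B3LYP-D3(BJ)/def2-SVP in the gas phase, in electronic energy, between the separate, relaxed molecules of the two sides. The remaining figure is a reaction energy of -50.4 kcal/mol at ωB97X-D/def2-SVP//B3LYP-D3(BJ)/def2-SVP in the gas phase, in electronic energy, between the separate, relaxed molecules of the two sides.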